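How far apart do the two barriers of one saddle point lie for a step like this, which way does the correction run, and what margin do I keep on a further step?

Look at the two reacting atoms in `COc1cccc([S@@H+:4][Si-:1](C)C)c1>>COc1cccc([S:4][SiH:1](C)C)c1`: Si1 carries two methyl groups, and S4 carries H4 and a benzene ring, with a methoxy group meta to the ring carbon bonded to S4. The step drawn here, read from left to right, is a shift of a hydrogen from sulfur to silicon in the Lewis adduct of a silylene with a single thiol molecule, the second half of the insertion into the S-H bond, computed in the gas phase.

The reactant is one molecule, with Si1 and S4 joined by a single bond, and each of these two atoms has three bonds as drawn. S4 is drawn with a formal positive charge and Si1 with a formal negative charge, so the reactant is neutral overall while holding two charged centres next to each other. H4 is the atom that changes partner: the S4-H4 bond breaks and the Si1-H4 bond forms. The product, `COc1cccc([S:4][SiH:1](C)C)c1`, is drawn with neither formal charge. Si1 now bears the former H4 as well as its two methyl groups and S4, four bonds in all, and S4 is left with two bonds, one to Si1 and one to the ring.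

Both barriers start from the reactant at its lowest located minimum; B3LYP-D3(BJ)/def2-SVP is the level of geometries, harmonic frequencies and energies alike; the gas is ideal, 1 atm, 298.15 K; in this class one molecule passes through the saddle point. To the electronic barrier are added the changes in zero-point energy and thermal enthalpy and the entropy term, which is minus the temperature times the change in entropy. In free energy the barrier of this step reads 4.9 kcal/mol, in electronic energy 6.3 kcal/mol: they differ by the correction, -1.4 kcal/mol. Four in five of 141 counted steps of the class show a correction from -2.8 kcal/mol to -1.7 kcal/mol, median -2.2 kcal/mol; this step's correction lies over that range. The electronic barrier of a further step, lowered by 2.2 kcal/mol, estimates the barrier in free energy; the margin, 0.6 kcal/mol, was enough for at least four in five counted steps. Tried on this step: 6.3 kcal/mol with 2.2 kcal/mol taken off comes to 4.1 kcal/mol; the calculation gives 4.9 kcal/mol: 0.8 kcal/mol off, outside the margin.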